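`O[c:7]1[nH][n:3][cH:9][cH:5]1`

Start with C7-N3, C7-C5, C9-C5 and C9-N3: which of these must be made, and which broken, in `O[c:7]1[nH][n:3][cH:9][cH:5]1>>O[C:7]12N[N:3]1[CH:9]=[CH:5]2`? What changes in this step is this: a carbon-nitrogen bond forms, an aromatic carbon-carbon bond becomes a double bond, an aromatic carbon-carbon bond becomes a single bond, two aromatic carbon-nitrogen bonds become single bonds and an aromatic nitrogen-nitrogen bond becomes a single bond; the class of this step holds steps that start from one molecule, taken from two public data sets and computed anew, that share one pattern of such changes with it. The class takes in which changing bonds share an atom and leaves out all else in a structure; in size the members go up to 10 non-hydrogen atoms.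

What are you starting from? You are looking at a pyrazole, a five-membered ring with a hydroxyl group on C7. Go round it once and you meet C7, a nitrogen carrying a hydrogen, N3, C9 and C5. C9 and C5 carry one hydrogen each, and N3 carries none. C7 and N3 are both neighbours of the nitrogen that carries the hydrogen.

Which bond must you make? C7-N3 forms, across the ring, and no bond breaks. In the same step C7-C5 drops to a single bond, C9-C5 rises to a double bond and C9-N3 drops to a single bond.

And what do you get? The product is bicyclic: a three-membered ring of two nitrogens and one carbon shares an edge with a four-membered ring of three carbons and one nitrogen. That shared edge is the new bond C7-N3. C7 now has four single bonds, to the oxygen, to both nitrogens and to C5. N3 is bonded to C7, C9 and the other nitrogen.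

The geometries come from B3LYP-D3(BJ)/def2-SVP; the barriers, electronic energies in the gas phase, count from the minimum at the reactant end of the path. At M06-2X/def2-TZVP this step's barrier is 93.4 kcal/mol, at ωB97M-V/def2-TZVP 91.6 kcal/mol: a move by -1.8 kcal/mol. In its class, 55 steps computed alike, the same change comes to -2.1 kcal/mol in the median and to between -2.4 kcal/mol and -1.7 kcal/mol in eight of ten: this step lies inside that span. For a next step of this class computed alike, add the class's median to its barrier at M06-2X/def2-TZVP and allow 0.4 kcal/mol either way for the barrier at ωB97M-V/def2-TZVP: eight of ten or more of the counted steps lay inside. 1.8 kcal/mol is this step's miss with nothing added, 0.3 kcal/mol its miss with the median added (93.4 kcal/mol gives 91.3 kcal/mol, against 91.6 kcal/mol at ωB97M-V/def2-TZVP); the second is within the allowance. This step belongs to the 55 steps counted.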